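`C=[C:9]1O[NH:8][CH2:3][NH:6]1`

Which bonds have to be made and broken among N6, C3, N8 and C9 in `C=[C:9]1O[NH:8][CH2:3][NH:6]1>>[NH:6]=[CH2:3].C=[C:9]1O[NH:8]1`? A carbon-nitrogen bond forms, two carbon-nitrogen bonds break and a carbon-nitrogen single bond becomes a double bond: this step and the other members of its class, steps that start from one molecule, taken from a public data set and computed anew, share this pattern of bonds. For the class it counts which bonds change and which of them share an atom, nothing else in the molecule; no member has more than 10 non-hydrogen atoms.

What is the starting molecule? It is a five-membered ring of C9, an unlabelled oxygen, N8, C3 and N6. C9 stands between the ring oxygen and N6 and carries an exocyclic methylene group through a carbon-carbon double bond. N8 is bonded to the ring oxygen and to C3, and it bears one hydrogen. C3 is a methylene group between the two nitrogens. N6 bears one hydrogen.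

Which ring bonds are lost? N6-C9 breaks and C3-N8 breaks. These two cuts part the ring into two fragments: one holds N6 and C3, the other holds C9, the oxygen and N8.

What do the reacting atoms form at the saddle point? There N6, C3, N8 and C9 form a ring of four atoms.

What comes out? Two molecules leave. C3-N6 rises to a double bond, which gives an imine with two hydrogens on C3 and one on N6. N8-C9 forms and closes a new three-membered ring of C9, N8 and the oxygen, and N8 now bears C9 in place of C3.

Both barriers are electronic energies in the gas phase, counted from the minimum at the reactant end of the path, on geometries from B3LYP-D3(BJ)/def2-SVP.

This step's barrier is 95.7 kcal/mol at M06-2X/def2-TZVP and 96.3 kcal/mol at ωB97M-V/def2-TZVP: it moves by +0.6 kcal/mol. The class's own record, 162 steps computed alike: a median move of -1.2 kcal/mol, eight of ten from -1.9 kcal/mol to -0.5 kcal/mol: this step lies over the upper end of that span. In eight of ten or more of these steps the class's median, added to the barrier at M06-2X/def2-TZVP, gave the barrier at ωB97M-V/def2-TZVP to within 0.7 kcal/mol: on a next step of the class computed alike allow for that much. Left as it stands, this step's 95.7 kcal/mol at M06-2X/def2-TZVP lies 0.6 kcal/mol from its barrier at ωB97M-V/def2-TZVP; once the median is added the distance is 1.8 kcal/mol (the sum: 94.5 kcal/mol): outside the allowance; here the barrier at M06-2X/def2-TZVP taken as it is lies nearer than the sum. The 162 steps counted include this step.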